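The six-membered ring on the left of `O=C(C(F)(F)F)[C:5]1=[CH:1][CH2:3][CH2:6][CH:9]=[CH:2]1.[CH2:11]=[CH2:10]>>O=C(C(F)(F)F)[c:5]1[cH:1][cH:3][cH:6][cH:9][cH:2]1.[CH3:11][CH3:10]` carries one substituent, a trifluoroacetyl group on C5, and the two ring carbons that give up hydrogen, C3 and C6, bear no substituent. As drawn, from left to right, this step is a transfer of two hydrogens from a dihydroarene to an alkene, drawn as one step. The dihydroarene is `O=C([C:5]1=[CH:1][CH2:3][CH2:6][CH:9]=[CH:2]1)C(F)(F)F`. Its ring holds two carbon-carbon double bonds, C5-C1 and C9-C2, linked by the single ring bond between C5 and C2. C3 and C6 are neighbours in the ring, joined by a single bond, and each is a methylene carbon. C1 stands between C5 and C3, and C9 stands between C6 and C2, so the substituted carbon C5 lies two bonds from C3 and three bonds from C6. C1, C2 and C9 each bear one hydrogen. The alkene is ethene, `[CH2:11]=[CH2:10]`, with two hydrogens on each of C11 and C10 and no substituent. Two bonds to hydrogen break, H3-C3 and C6-H6, and two form, H3-C11 and H6-C10: H3 passes from C3 to C11, and H6 from C6 to C10. C11-C10 drops to a single bond. In the ring, C3-C6, C3-C1, C6-C9 and C5-C2, all drawn single on the left, gain double-bond character, while C5-C1 and C9-C2, drawn double, lose double-bond character. The trifluoroacetyl group has no bond among those that change. New on the right are the benzene ring of `O=C([c:5]1[cH:1][cH:3][cH:6][cH:9][cH:2]1)C(F)(F)F`, where C3 and C6 each bear one hydrogen, and ethane, `[CH3:11][CH3:10]`, whose C11 and C10 each bear three hydrogens. In this class two molecules meet at the saddle point; level, geometries and harmonic frequencies: B3LYP-D3(BJ)/def2-SVP, gas phase; both barriers count from the separated molecules. Zero-point energy is what a molecule's vibrations keep at absolute zero; a barrier takes in its change from starting point to saddle point. The barrier goes from 21.8 kcal/mol in electronic energy to 19.4 kcal/mol with zero-point energy: by -2.4 kcal/mol. Four in five of 33 counted reactions of the class show a correction from -3.5 kcal/mol to -2.4 kcal/mol, median -3.2 kcal/mol. Taking 3.2 kcal/mol off the electronic barrier of each of these reactions gave the one with zero-point energy to within 0.8 kcal/mol in at least four cases in five: the margin to keep. For this reaction the median correction gives 18.6 kcal/mol, the computed barrier 19.4 kcal/mol: a gap of 0.8 kcal/mol, inside the margin. This step's electronic barrier is better taken from ωB97M-V/def2-TZVP, which on the same geometries gives 33.2 kcal/mol.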